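How high is the barrier when this amine closes onto its gold-held alkyne? Turn with me to the drawing. `[Au+:2]<-1(<-[P:3](C(C)(C)C)(C(C)(C)C)c2ccccc2-c2ccccc2)<-[C:4](#[C:1]1c1cc2c3c(cnc4c3cc(OC)c(F)c4)c(nc2c(C)c1[NH2:5])N)C>>[Au:2](<-[P:3](c1ccccc1-c1ccccc1)(C(C)(C)C)C(C)(C)C)[C:1]1c2c(c(c3nc(c4c(c3c2)c2cc(OC)c(cc2nc4)F)N)C)[NH2+:5][C:4]=1C`. What sits on the metal? In the starting complex Au2 holds a biphenylyl di-tert-butylphosphine. You also find the alkyne C1-C4 held side-on by Au2; C4 carries a methyl group, and C1 is bonded to a ring carbon of a fused aromatic frame whose neighbouring ring carbon bears the amino group of N5. The step is the closure of a five-membered ring by a neighbouring heteroatom on a gold-bound alkyne. In the drawing C4-N5 forms while Au2-C4 breaks. Behind both energies and geometries stands the neural network potential OrbMol v2. The complex is a cation with one charge, treated without a counterion.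

The forecaster was given the drawing, the kind of step, the method and a note on the starting form, and no number. The forecaster judged the phosphine a strong donor, one that made the gold a moderate activator of the alkyne yet stabilised the vinyl-gold product well, and it reasoned that the phosphine's bulk lay away from the forming ring. It reasoned that the amine, its lone pair conjugated with an electron-rich aromatic system, had to twist and pyramidalise to reach C4, giving up that conjugation, though the neighbouring methyl group might make the twist slightly cheaper. It also judged that bending the triple bond inward cost strain, and it expected a moderate barrier rather than a free closure. It expected the gold to slip from the side-on hold towards C1 through a fairly early-to-central saddle point. It reasoned that the gains of a carbon-nitrogen sigma bond, a strong gold-carbon sigma bond and what it mistook for an aromatic-like ring (the new ring is not aromatic, as N5 has no lone pair left) were offset by an acidic ring ammonium with its amine conjugation lost, and it expected the step to run only modestly downhill.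

What did the calculation find? OrbMol v2 imitates ωB97M-V/def2-TZVPD, and a small network trained at this level on similar steps corrected the electronic energies. Zero-point energy is left out of the electronic energies. Values are gas-phase electronic energy, counted from the first minimum, save where noted. The step passes through a saddle point 17.7 kcal/mol above the start in electronic energy. The barrier belongs to a single initial conformer. The forecast of 14.0 kcal/mol for the barrier in electronic energy ended up 3.7 kcal/mol too low. You then read a barrier that comes to 18.0 kcal/mol in free energy (298 K, one atmosphere, Grimme's treatment of low modes). In free energy at 298 K the end lies at 0.9 kcal/mol against the start. Thermal terms come from the potential without the correction. The end lies 2.2 kcal/mol below the start in electronic energy. The forecast of -6.0 kcal/mol for end minus start in electronic energy came out 3.8 kcal/mol too low. That top leaves 19.9 kcal/mol in electronic energy for the reverse step. This is a single step of the cycle, from a complex treated as formed.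

What happens at the metal? Au2-C4 passes from 2.29 Å through 2.75 Å at the top to 3.07 Å. The guess of 2.60 Å for Au2-C4 at the saddle proved 0.15 Å too short. Au2-C1 runs from 2.33 Å through 2.11 Å at the top to 2.06 Å. At the top the angle Au2-C1-C4 comes to 107°; it is 73° at the outset and 128° at the finish. C1-C4 goes from 1.22 Å at the outset to 1.26 Å at the top and to 1.33 Å at the finish. And the new bond? C4-N5 moves from 2.28 Å at the top to 1.52 Å at the finish. For C4-N5 at the saddle the forecast was 2.05 Å, 0.23 Å too short.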